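`O=CC[C:9]1(F)[N:3]=[N:2]1>>O=CC[C:9]F.[N:3]#[N:2]`

`N#CC[C:9]1([F:8])[N:3]=[N:2]1>>N#CC[C:9][F:8].[N:3]#[N:2]`

The two reactions shown share their class: either one, taken from left to right as drawn, is a loss of dinitrogen from a diazirine to a carbene.

The reacting core is common to the formyl member and the cyano member. On each left-hand side stands one molecule with a three-membered ring of C9, N3 and N2, in which C9 also carries fluorine and a methylene carbon. On each right-hand side stand two molecules: dinitrogen, built from N3 and N2, and a carbene whose divalent carbon is C9. The bonds C9-N3 and C9-N2 are gone on the right-hand side. N3 and N2 are joined by a double bond on the left-hand side and by a triple bond on the right-hand side. The one changed group is a formyl group in the formyl member and a cyano group in the cyano member. On both sides of each reaction it is attached to the methylene carbon, which separates it from C9.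

The reaction energies compared are electronic ones, for the gas phase; two reaction energies within 1.0 kcal/mol of each other are too close to call; otherwise the more negative one is named as the lower; for both members the reaction energy is taken between the separate, relaxed molecules of the two sides, right-hand side less left-hand side; the structures of reactants and products were optimised once, at B3LYP-D3(BJ)/def2-SVP, and both levels use them. At M06-2X/def2-TZVP the formyl member shows a reaction energy of 10.3 kcal/mol, the cyano member one of 8.9 kcal/mol: the cyano member is lower in reaction energy by 1.4 kcal/mol. At ωB97M-V/def2-TZVP the reaction energy of the formyl member is 7.6 kcal/mol and that of the cyano member 5.9 kcal/mol: a difference of 1.7 kcal/mol, and the cyano member lies lower. The cyano member's reaction energy less the formyl member's equals the energy of an exchange on paper, in which the cyano member's reaction runs forwards and the formyl member's backwards. The shifts from M06-2X/def2-TZVP to ωB97M-V/def2-TZVP are -2.7 kcal/mol (the formyl member) and -3.0 kcal/mol (the cyano member); that takes the difference from -1.4 kcal/mol to -1.7 kcal/mol: a change of 0.3 kcal/mol. Within the class (102 counted pairs from 78 reactions), a reaction energy shifts by 2.8 kcal/mol in the median, a difference by 0.2 kcal/mol (sizes only); eight in ten differences change by 0.5 kcal/mol at most; ranking is possible at M06-2X/def2-TZVP for 58 pairs: at ωB97M-V/def2-TZVP the ranking comes out the same in 57, opposite in none, too close to call in 1; this pair is part of that count. Given a further pair from this class, the difference at M06-2X/def2-TZVP is kept as the estimate at ωB97M-V/def2-TZVP, with 0.5 kcal/mol either way covering eight cases out of ten; the lower member stays the lower in 57 of 58 pairs that can be ranked; the 0.2 kcal/mol of a difference compares with 2.8 kcal/mol for a reaction energy on its own: at least double; whether either level is right in itself, these counts do not say. Carried over unchanged, this pair's difference would be off by 0.3 kcal/mol, within the 0.5 kcal/mol allowed; the cyano member stays the lower member, at M06-2X/def2-TZVP and at ωB97M-V/def2-TZVP.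

How often such an estimate holds was counted on some computed cases of the class; for further cases it may hold less often.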